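Bonds to make and break in `C[C:7]#[N+:8][CH2-:6].CO/[CH:9]=[CH:5]/[N+](=O)[O-]>>CO[C@H:9]1[CH2:6][N:8]=[C:7](C)[C@@H:5]1[N+](=O)[O-]`: C7-C5 and C6-C9 are the two to form, and none breaks outright. As drawn, from left to right, this step is a 1,3-dipolar cycloaddition of a nitrile ylide to an alkene. Note to self: go through the partners atom by atom. The nitrile ylide is a three-atom chain of C7, N8 and C6, with a triple bond between C7 and N8 and a single bond from N8 to C6. Formal charges as drawn: plus on N8, minus on C6. C6 is a methylene end, carrying two hydrogens and the negative charge. C7 is the other end of the chain, and its one substituent is a methyl group. N8 sits in the middle and takes no new bond. The alkene has a double bond between C5 and C9, and each of these carbons carries one hydrogen. C9 carries a methoxy group, attached through its oxygen. C5 carries a nitro group, which has its own plus on nitrogen and minus on oxygen. The two groups are drawn trans across the double bond. The pairing as drawn: C7, the methyl-bearing end, bonds to C5, the nitro-bearing carbon, and C6, the methylene end, bonds to C9, the methoxy-bearing carbon. C5-C9 drops to a single bond. New in the product: a five-membered ring holding one nitrogen, a double bond between C7 and N8, and no formal charge on either N8 or C6. C5 and C9 are now stereocentres, each with one hydrogen and its original group. The geometries come from B3LYP-D3(BJ)/def2-SVP; the barriers, electronic energies in the gas phase, count from the complex of the two partners. At B3LYP-D3(BJ)/def2-SVP the saddle point lies 0.9 kcal/mol below the separated molecules and above the complex to which they first bind, 5.8 kcal/mol below them: the barriers here count from that complex. One caution: in a basis of this size each partner borrows the other's basis functions once the two are close, which lowers the complex and the transition state by a few kcal/mol against the separated molecules (basis-set superposition). +0.1 kcal/mol: by so much this step's barrier moves from B3LYP-D3(BJ)/def2-SVP, 4.9 kcal/mol, to B3LYP-D3(BJ)/def2-TZVP, 5.0 kcal/mol. Among the 193 steps of its class computed alike the median move is +0.3 kcal/mol; between -0.3 kcal/mol and +0.7 kcal/mol lie eight of ten: this step lies inside that span. Between B3LYP-D3(BJ)/def2-SVP and B3LYP-D3(BJ)/def2-TZVP the class's median move is small, +0.3 kcal/mol: on a next step of this class computed alike it is the allowance that counts: 0.6 kcal/mol around the barrier at B3LYP-D3(BJ)/def2-SVP with the median added, as in eight of ten or more of these steps. For this step the sum is 5.2 kcal/mol and the barrier at B3LYP-D3(BJ)/def2-TZVP 5.0 kcal/mol: 0.2 kcal/mol apart, within the allowance; without the median added the miss is 0.1 kcal/mol; this step is itself among the 193 steps counted.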